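`N[CH:1](N)[NH:7][CH:4]=O`

Both reactants carry on C1 two amino groups, the hydrogen H1 and the nitrogen N7, and N7 is bonded to the carbonyl carbon C4. In `N[CH:1](N)[NH:7][CH:4]=O` C4 bears a hydrogen; in `C[C:4](=O)[NH:7][CH:1](N)N` it bears a methyl group. That group is the one change, and it sits directly on an atom that gains one bond and loses another. Along the path H1 moves from C1 to C4: C4-H1 forms, C1-H1 and N7-C4 break, and C1-N7 gains double-bond character, leaving guanidine and an aldehyde. The reacting atoms C1, N7, C4 and H1 form a ring of four atoms at the transition state.

The forecaster reasoned that the methyl group would push electron density into the carbonyl. It reasoned that C4 would then be a poorer acceptor of H1. The forecaster pictured a methyl group pressing closer on the groups around the ring than a hydrogen would. The forecaster argued that the methyl member's reaction would be less downhill, and that the barrier would echo this. The forecaster concluded that the hydrogen member would have the lower barrier, and that the methyl group would raise it by a gap of a stated size.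

Barriers are counted from the minimum at the reactant end of the path; unless something else is named they are given in electronic energy, in the gas phase, at ωB97M-V/def2-TZVP//B3LYP-D3(BJ)/def2-SVP. On the order of the two members, the blind forecast that the hydrogen member would have the lower barrier does not hold: the barrier in electronic energy above the minimum at the reactant end of the path at ωB97M-V/def2-TZVP//B3LYP-D3(BJ)/def2-SVP in the gas phase for the hydrogen member, 58.6 kcal/mol, is higher than that for the methyl member, 56.9 kcal/mol. The blind forecast of 2.5 kcal/mol for the gap by which the hydrogen member would lie below the other, both barriers taken in electronic energy above the minimum at the reactant end of the path at ωB97M-V/def2-TZVP//B3LYP-D3(BJ)/def2-SVP in the gas phase, came out 4.2 kcal/mol too large. Between the two members, the barrier in electronic energy above the minimum at the reactant end of the path at ωB97M-V/def2-TZVP//B3LYP-D3(BJ)/def2-SVP in the gas phase of the methyl member lies 1.7 kcal/mol below that of the hydrogen member.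

The group stands on C4. The bond to ask about then is C4-H1, which forms there, beside C1-H1, which breaks. In the optimised structures, C4-H1 at the transition state of the hydrogen member, 1.41 Å, is shorter than C1-H1, 1.59 Å, and C1-H1 at the transition state of the methyl member, 1.59 Å, is longer than C4-H1, 1.41 Å. The other bond at C4 that changes is N7-C4, which breaks. By bond order is meant the Wiberg bond order in the IAO basis, at B3LYP-D3(BJ)/def2-SVP. Taking distances and progress in bond order for all three bonds, the two members are about the same in the C4-H1 distance, the C1-H1 distance, the N7-C4 distance, the share of its change in bond order that C4-H1 has made, the share of its change in bond order that C1-H1 has made and the share of its change in bond order that N7-C4 has made, all at the transition state. Within each member, at the transition state of the hydrogen member, C4-H1 is further along than N7-C4, and at the transition state of the hydrogen member, N7-C4 is less advanced than C1-H1. Likewise, at the transition state of the methyl member, N7-C4 is less advanced than C4-H1, and at the transition state of the methyl member, N7-C4 is less advanced than C1-H1. Along the path, the transition state is central in both members.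

For the step as a whole, the reaction energy in electronic energy between the minima at the two ends of the path at ωB97M-V/def2-TZVP//B3LYP-D3(BJ)/def2-SVP in the gas phase for the methyl member, 10.7 kcal/mol, is lower than that for the hydrogen member, 17.2 kcal/mol. At this level and between these minima, the forecast that the methyl member's reaction would be less downhill does not hold: both reactions are uphill, the methyl member's less so. For comparison, the hydrogen member shows a barrier of 55.4 kcal/mol in electronic energy above the minimum at the reactant end of the path at B3LYP-D3(BJ)/def2-SVP in the gas phase for the hydrogen member. The methyl member shows a barrier of 53.4 kcal/mol in electronic energy above the minimum at the reactant end of the path at B3LYP-D3(BJ)/def2-SVP in the gas phase for the methyl member.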